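What did the forecaster have to go on? Only the drawn structures, the list of bonds that change, and the level and medium of the calculation; no energy, no length and no bond order. The step itself is `[H]/N=[CH:3]/[O:2]/[C:4](NO)=[CH:5]/C>>[H]/N=[CH:3]/[CH:5](C)[C:4](NO)=[O:2]`. In the reactant `[H]/N=[CH:3]/[O:2]/[C:4](=[CH:5]/C)NO` the carbon C3 hangs on the oxygen O2, and O2 is bonded to C4, which is doubly bonded to C5. In the product `[H]/N=[CH:3]/[CH:5](C)[C:4](=[O:2])NO` C3 is bonded to C5, and C4 bears a carbonyl oxygen. C5-C3 forms. C3-O2 breaks. The reacting atoms C3, O2, C4 and C5 form a ring of four atoms at the transition state.

What would have to be known to guess a barrier from that? The forecaster reasoned that a shift of one carbon across three atoms through a four-membered ring would find no good orbital overlap. It expected the imine nitrogen on C3 and the hydroxylamino group on C4 to help somewhat, but it thought that neither would make the four-centre geometry easy. On the geometry, the forecaster pictured C3 held between O2 and C5 with both partial bonds stretched to lengths close to one another. The forecaster judged that making and breaking would be equally advanced, so that the transition state should be central even though the product was expected to be the stabler side.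

Now to the calculation, and to what its numbers mean. On the bond orders and charges: the charges are IAO charges and the bond orders are of Wiberg's kind, in the IAO basis, at B3LYP-D3(BJ)/def2-SVP on the data set's geometries. How long are the two partial bonds? The saddle point shows 2.03 Å for C5-C3 and 1.69 Å for C3-O2 at the transition state. How much bonding do these lengths carry? The calculation gives a bond order of 0.46 for C5-C3 and a bond order of 0.55 for C3-O2. On how far each has come: C5-C3 has made 46% of its change in bond order, and C3-O2 has made 46% of its change in bond order. The other two bonds of the ring answer with a bond order of 1.31 for C4-O2 and a bond order of 1.20 for C5-C4. Is charge separated in the ring? The calculation puts 0.19 e on C3, -0.39 e on O2 and -0.30 e on C5. As a measure of how evenly the bonds change, the calculation gives a synchronicity of 0.99 at the transition state.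

How high is the saddle point? A convention comes before any energy: unless something else is named, an energy here is an electronic energy at B3LYP-D3/TZVP in the gas phase, and a barrier is counted from the reactant as the data set optimised it on its own. The energies are the RGD1 data set's own, at B3LYP-D3/TZVP; the set assigned the saddle point to this reaction with a trained classifier and reports no path followed from it at a DFT level; bond orders and charges are ours, at B3LYP-D3(BJ)/def2-SVP on the data set's geometries. The calculation gives a barrier of 45.5 kcal/mol in electronic energy at B3LYP-D3/TZVP in the gas phase (above the reactant as the data set optimised it on its own). For the two sides set against one another it gives a reaction energy of -27.4 kcal/mol in electronic energy at B3LYP-D3/TZVP in the gas phase (between the molecules of the two sides, each as the data set optimised it on its own). For the way back it gives a reverse barrier of 72.9 kcal/mol in electronic energy at B3LYP-D3/TZVP in the gas phase (above the product as the data set optimised it on its own).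

What became of each guess? On the energy: the blind forecast of 42.0 kcal/mol for the barrier in electronic energy at B3LYP-D3/TZVP in the gas phase (above the reactant as the data set optimised it on its own) came out 3.5 kcal/mol too low. On the forming bond: the blind forecast of 2.05 Å for C5-C3 at the transition state came out 0.02 Å too long, which counts as a hit. On the breaking bond: the forecast of 1.95 Å for C3-O2 came out 0.26 Å too long. On the place of the saddle point: the blind forecast that the transition state would be central holds: the saddle point is central.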